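How close did a forecast from the bare structures come to the calculation for this step?

Let us begin with what the forecaster could see, and what it could not. It saw the structures, the bonds that change, the level and the medium, and it saw no number of the calculation. The reaction in front of it was this: `[CH:5]#[N+:1][NH-:4].CCC(=O)/[CH:7]=[CH:8]/C>>CCC(=O)[C@H:7]1[CH:5]=[N:1][NH:4][C@@H:8]1C`. The step drawn here, read from left to right, is a 1,3-dipolar cycloaddition of a nitrile imine to an alkene. Partner A is `[CH:5]#[N+:1][NH-:4]`, which bears N1, N4 and C5, and partner B is `C/[CH:8]=[CH:7]/C(=O)CC`, which bears C7 and C8.

Read the structures slowly before anything else. Partner A is a chain of three heavy atoms, with C5 at one end, N1 in the middle and N4 at the other end. N1 carries the formal positive charge and N4 the formal negative charge. In partner B the double bond joins C7 to C8. C7 carries the carbonyl group of the ketone and C8 carries the methyl group. Two bonds form, C5-C7 and N4-C8. C7-C8 drops to a single bond. The drawn product is a ring of five atoms, C7, C5, N1, N4 and C8, with a double bond between C5 and N1.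

From here the forecaster had only reasoning to go on. The forecaster reasoned that the carbon end of partner A was electron-rich and that partner B was electron-poor, with its strongest acceptor character at C8. The forecaster judged that joining C5 to C7 and N4 to C8 ran against that electronic match, so it expected a somewhat higher barrier than the opposite pairing would give. The forecaster reasoned that the nucleophilic carbon end should bond more readily than the nitrogen end, so C5-C7 should be the shorter forming bond and N4-C8 the longer. The forecaster pictured both forming bonds still long and partner A still nearly linear, so the transition state should lie early on the path.

Now let us go to the calculation and take one question at a time. Does the step pass through an intermediate? The path runs in one stage, and its saddle point has a single imaginary frequency of 377i cm-1. At that saddle point the reacting atoms form a ring of five atoms.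

How high does the path go? One convention is needed here: unless something else is named, an energy here is a free energy (low modes after Grimme, 1 M) at M06-2X/def2-TZVP on geometries from B3LYP-D3(BJ)/def2-SVP in the gas phase and a barrier is counted from the complex of the two partners. The calculation gives a barrier of 14.7 kcal/mol at M06-2X/def2-TZVP//B3LYP-D3(BJ)/def2-SVP in the gas phase, in free energy (low modes after Grimme, 1 M), above the complex of the two partners. The blind forecast of 19.0 kcal/mol for the barrier in free energy (low modes after Grimme, 1 M) above the complex of the two partners at M06-2X/def2-TZVP//B3LYP-D3(BJ)/def2-SVP in the gas phase came out 4.3 kcal/mol too high.

Two further energies describe the partners at the saddle point. Reaching that shape costs each partner something, and the electronic distortion energy of partner A at B3LYP-D3(BJ)/def2-SVP in the gas phase, 11.6 kcal/mol, is larger than that of partner B, 4.6 kcal/mol. The same analysis has an electronic interaction energy of -14.8 kcal/mol between the two distorted partners at the transition state at B3LYP-D3(BJ)/def2-SVP in the gas phase. Past the saddle point, next comes a -48.2 kcal/mol reaction energy at M06-2X/def2-TZVP//B3LYP-D3(BJ)/def2-SVP in the gas phase, in free energy (low modes after Grimme, 1 M), between the minima at the two ends of the path. For the frontier orbitals of the separate partners, the computed picture is that the gap from the HOMO of partner A to the LUMO of partner B at B3LYP-D3(BJ)/def2-SVP, 5.1 eV, is smaller than the gap from the HOMO of partner B to the LUMO of partner A at B3LYP-D3(BJ)/def2-SVP, 6.0 eV.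

Now back to the geometry of the saddle point, bond by bond. The optimised structure has a C5-C7 distance of 2.41 Å at the transition state. The forecast of 2.20 Å for C5-C7 came out 0.21 Å too short. The other forming bond shows an N4-C8 distance of 2.24 Å. The forecast of 2.45 Å for N4-C8 came out 0.21 Å too long. For scale, the product carries a C5-C7 distance of 1.52 Å at the product end of the path and an N4-C8 distance of 1.48 Å.

Bond orders are Wiberg bond orders in the IAO basis and charges are IAO charges, at B3LYP-D3(BJ)/def2-SVP. Charge has moved between the partners: partner A has given up 0.07 e of charge at the transition state, and partner B has taken up 0.07 e of charge at the transition state. At one reacting atom, the path has C5 with a charge of -0.26 e at the reactant end of the path and C5 with a charge of -0.13 e at the transition state. Then come the bonds of the partners themselves, where the saddle point has C5-N1 with a bond order of 2.16, C7-C8 with a bond order of 1.56 and N1-N4 with a bond order of 1.46. The forming bonds appear there as C5-C7 with a bond order of 0.22 and N4-C8 with a bond order of 0.28.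

How far have they come? C5-C7 stands at 22% of its change in bond order, and N4-C8 stands at 29% of its change in bond order. The two forming bonds have made 26% of their change in bond order on average. The blind forecast that the transition state would be early holds: the saddle point is early.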